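`c1ccc([N-:7][N+:9]#[CH:1])cc1.FC(F)(F)C[C:8]#[CH:5]>>FC(F)(F)C[c:8]1[cH:1][n:9][n:7](-c2ccccc2)[cH:5]1`

`c1ccc([N-:7][N+:9]#[CH:1])cc1.COC(=O)OC[C:8]#[CH:5]>>COC(=O)OC[c:8]1[cH:1][n:9][n:7](-c2ccccc2)[cH:5]1`

Read from left to right, both reactions drawn here are of one class: each is a 1,3-dipolar cycloaddition of a nitrile imine to an alkyne.

Both reactions start from the same molecule, a nitrile imine with a phenyl group on N7: N7 carries the formal negative charge, N9 the formal positive charge, and N9 is joined by a triple bond to C1, which bears one hydrogen. The partner in each is a terminal alkyne, with C5 as the end carbon bearing one hydrogen and C8 as the inner carbon bearing a methylene group. The same two bonds form in the trifluoromethyl member and in the methoxycarbonyloxy member: C1-C8 and N7-C5. No bond breaks in the drawing. C1-N9 and C8-C5, each triple in the reactants as drawn, stay in place as bonds of the new ring. The five atoms C1, N9, N7, C5 and C8 make up that ring, and the product carries no formal charge on N7 or N9. The one group changed is the substituent on the methylene carbon: a trifluoromethyl group in the trifluoromethyl member, and a methoxycarbonyloxy group, bound through an oxygen atom, in the methoxycarbonyloxy member. This group stands on no reacting atom but on a neighbour of one: the methylene carbon lies between it and C8, an atom that takes a new bond. Each product is a pyrazole with the phenyl group on N7, one hydrogen each on C1 and C5, and the substituted methylene group on C8.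

At 1.0 kcal/mol or less a gap counts as too close to call; either member's barrier starts from the separated molecules; the barriers are told in electronic energy, all of them at B3LYP-D3(BJ)/def2-SVP; each structure is the one optimised in the gas phase, and the solvent model is laid on it by a single point.

In the gas phase, the trifluoromethyl member has a barrier of 5.5 kcal/mol and the methoxycarbonyloxy member one of 4.2 kcal/mol, a gap of 1.3 kcal/mol with the methoxycarbonyloxy member as the lower.

In a conductor-like polarizable continuum model of acetonitrile the barrier is 6.9 kcal/mol for the trifluoromethyl member and 5.4 kcal/mol for the methoxycarbonyloxy member; the methoxycarbonyloxy member's is the lower by 1.5 kcal/mol.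

The barriers move by +1.4 kcal/mol for the trifluoromethyl member and by +1.2 kcal/mol for the methoxycarbonyloxy member between the gas phase and the conductor-like model of acetonitrile: the gap (the methoxycarbonyloxy member's barrier less the trifluoromethyl member's) goes from -1.3 kcal/mol to -1.5 kcal/mol and so moves by 0.2 kcal/mol.

Across 35 counted pairs of 56 reactions in this class, barriers move by 1.8 kcal/mol in the median, gaps by 0.5 kcal/mol, each taken without its sign; in eight of ten pairs the gap moves by 0.8 kcal/mol at most; of the 20 pairs whose gap is called in the gas phase, the order is kept in the conductor-like model of acetonitrile by 15, turned round by none and too close to call for 5; this pair is one of those counted.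

With a further pair of the class in view, the gap in the conductor-like model of acetonitrile is usually found within 0.8 kcal/mol of the gap in the gas phase; a single barrier is another matter: its median move, 1.8 kcal/mol, is at least twice the gap's, 0.5 kcal/mol; what is counted is how the change of medium carries through a pair, not the error of the continuum model.

Worked on this pair: a move of 0.2 kcal/mol, within the 0.8 kcal/mol that eight of ten keep; the order of the two holds, with the methoxycarbonyloxy member the lower in the gas phase as in the conductor-like model of acetonitrile.

How often such an estimate holds was counted on some computed cases of the class; for further cases it may hold less often.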